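`CCC(=O)[C@H:4]([CH:5]=[CH2:2])[N+:3](C)(C)[O-:6]>>CCC(=O)/[CH:4]=[CH:5]\[CH2:2][O:6][N:3](C)C`

`COC(OC)[C@H:4]([CH:5]=[CH2:2])[N+:3](C)(C)[O-:6]>>COC(OC)/[CH:4]=[CH:5]\[CH2:2][O:6][N:3](C)C`

Taken from left to right as drawn, each of the two reactions is a [2,3]-Meisenheimer rearrangement of an allylic amine oxide.

The single change between the two reactions is the group on C4: the propanoyl member carries a propanoyl group, bonded to C4 through its carbonyl carbon, and the dimethoxymethyl member carries a carbon with two methoxy groups and a hydrogen. On the left-hand side of each reaction stands an amine oxide: the formally positive nitrogen N3 bears two methyl groups and the formally negative oxygen O6, and it is bonded to C4, which also carries the vinyl unit of C5 and the terminal methylene carbon C2. On the right-hand side stands an uncharged open chain with the dimethylamino nitrogen N3 bonded to O6. In both reactions, the new bond C2-O6 forms and the C4-N3 bond is lost; the C5-C4 bond rises to a double bond, and the C2-C5 bond drops to a single bond. On each side the varied group stands directly on C4, an atom whose bonds change. On the left-hand side N3 is its neighbour on that carbon; on the right-hand side C5 lies between C4 and C2.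

Both reaction energies are defined alike: the difference between the reactant and the product, each at its lowest located minimum, with the left-hand side subtracted; the structures of reactants and products were optimised once, at B3LYP-D3(BJ)/def2-SVP, and their harmonic frequencies come from that level too; only the kind of energy changes; level and medium stay B3LYP-D3(BJ)/def2-SVP and the gas phase; lower means further towards the negative; at 1.0 kcal/mol or less apart, two reaction energies are too close to call; each free energy is that of ideal gases at 1 atm and 298.15 K.

Taken in electronic energy, the reaction energy is -17.3 kcal/mol in the propanoyl member's case and -16.1 kcal/mol in the dimethoxymethyl member's: the propanoyl member is lower in reaction energy by 1.2 kcal/mol.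

The propanoyl member has a reaction energy of -19.5 kcal/mol in free energy, the dimethoxymethyl member one of -16.8 kcal/mol; the propanoyl member's reaction energy is the lower of the two, by 2.7 kcal/mol.

The difference, the dimethoxymethyl member's reaction energy less the propanoyl member's, is what a formal exchange would cost or give: the dimethoxymethyl member's reaction forwards together with the propanoyl member's backwards.

The step from electronic energy to free energy changes the reaction energy of the propanoyl member by -2.2 kcal/mol and that of the dimethoxymethyl member by -0.7 kcal/mol; the difference reads +1.2 kcal/mol in electronic energy and +2.7 kcal/mol in free energy and so changes by 1.5 kcal/mol.

For 128 counted pairs from 81 reactions of the class, the median sizes are 1.8 kcal/mol for the shift of a reaction energy and 0.4 kcal/mol for the change of a difference; in eight pairs out of ten the change stays at 0.8 kcal/mol or less; a lower member is named in electronic energy in 81 pairs; in free energy that member stays lower in 70, gives way in none, and the call is too close in 11; the pairs counted for the class include this pair.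

Looking ahead to the next pair of this class, take the difference as it stands in electronic energy and use that value in free energy: eight pairs out of ten stay within 0.8 kcal/mol; of the 81 ranked pairs the ranking survives in 70; single reaction energies are shifted at least twice as much, 1.8 kcal/mol against 0.4 kcal/mol in the median; what is measured is the change of the kind of energy, not the error of the harmonic treatment.

Held against that rule, this pair's difference changes by 1.5 kcal/mol, outside the rule's 0.8 kcal/mol; and the propanoyl member keeps the lower reaction energy from electronic energy to free energy.

How often such an estimate holds was counted on some computed cases of the class; for further cases it may hold less often.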